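What comes to mind first when you see only the two structures? The forecaster thought of a linear dipole with a sulfur at one end, meeting a carbon-carbon double bond. Here is the step as drawn, so that you can follow it atom by atom: `Fc1cccc([C:2]#[N+:1][S-:7])c1.CS[CH:5]=[CH2:9]>>CS[C@@H:5]1[C:2](c2cccc(F)c2)=[N:1][S:7][CH2:9]1`.

As drawn, from left to right, this step is a 1,3-dipolar cycloaddition of a nitrile sulfide to an alkene.

Partner A is `Fc1cccc([C:2]#[N+:1][S-:7])c1`, which bears N1, C2 and S7, and partner B is `[CH2:9]=[CH:5]SC`, which bears C5 and C9.

Now read the drawing with me. C2 carries the fluorophenyl ring, C5 carries the methylthio group, and C9 is the methylene end of the alkene. The product is drawn with a five-membered ring holding one sulfur and one nitrogen. Two bonds form, C2-C5 and S7-C9, while C5-C9 drops to a single bond and C2-N1 drops from a triple to a double bond.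

How high would you put the barrier from that alone? The forecaster reasoned that the methylthio group would make the alkene electron-rich and C9 its nucleophilic end. It expected the polar match to be less than ideal, since C5 would come to sit next to C2. It also expected a reactive dipole and an activated alkene to work the other way. The forecaster judged the barrier by weighing these two pulls.

And the forming bonds? The forecaster thought that carbon-carbon bond formation would be intrinsically tighter, so C2-C5 should be the shorter contact. S7-C9 would reach to a large, diffuse sulfur atom and should stay longer.

What would the saddle point look like? The forecaster expected the cycloaddition to be clearly downhill, with the high-energy dipole used up. It reasoned that both forming bonds would still be long at the top, so the transition state should be early.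

Now turn to the calculation. Barriers are counted from the separated molecules; unless something else is named they are given in electronic energy, in the gas phase, at ωB97M-V/def2-TZVP//B3LYP-D3(BJ)/def2-SVP. Across the whole step you find a -51.5 kcal/mol reaction energy in electronic energy between the separate, relaxed molecules of the two sides at ωB97M-V/def2-TZVP//B3LYP-D3(BJ)/def2-SVP in the gas phase.

How high is the climb? It comes out as a barrier of 10.8 kcal/mol in electronic energy above the separated molecules at ωB97M-V/def2-TZVP//B3LYP-D3(BJ)/def2-SVP in the gas phase. The blind forecast of 18.0 kcal/mol for the barrier in electronic energy above the separated molecules at ωB97M-V/def2-TZVP//B3LYP-D3(BJ)/def2-SVP in the gas phase lies 7.2 kcal/mol over the calculated value.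

What kind of path is this? The saddle point has a single imaginary frequency of 361i cm-1, and the path has a single stage. Look at that mode for a moment: of the stretching of the two forming bonds in the imaginary mode, C2-C5 makes up 71%.

Which orbital pair should you look at? The gap from the HOMO of partner B to the LUMO of partner A at B3LYP-D3(BJ)/def2-SVP, 3.7 eV, is smaller than the gap from the HOMO of partner A to the LUMO of partner B at B3LYP-D3(BJ)/def2-SVP, 6.2 eV.

Next, the carbon-carbon contact. The optimised structure has a C2-C5 distance of 2.29 Å at the transition state. The forecast of 2.25 Å for C2-C5 is 0.04 Å shorter than the calculated value and counts as a hit.

Then the contact to sulfur, where the same structure has an S7-C9 distance of 2.65 Å. The forecast of 2.50 Å for S7-C9 is 0.15 Å shorter than the calculated value and counts as a hit. The new ring closes with a C2-C5 distance of 1.53 Å at the product end of the path and an S7-C9 distance of 1.85 Å.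

What happens to the electrons on the way up? The charges are IAO charges and the bond orders are of Wiberg's kind, in the IAO basis, at B3LYP-D3(BJ)/def2-SVP. On the sulfur end, the charge runs from -0.10 e on S7 at the reactant end of the path to 0.05 e on S7 at the transition state. On its carbon partner, it runs from -0.33 e on C9 at the reactant end of the path to -0.26 e on C9 at the transition state.

How far have the bonds come at the top? The saddle point carries a C2-C5 bond order of 0.28 and an S7-C9 bond order of 0.29. Beside them stand a C2-N1 bond order of 2.12 and a C5-C9 bond order of 1.64. C2-C5 has made 28% of its change in bond order, and S7-C9 has made 30% of its change in bond order. S7-C9 and C2-C5 are about equally far along at the transition state. The two forming bonds have made 29% of their change in bond order on average at the transition state.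

The blind forecast that the transition state would be early holds: the transition state is early.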